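The step as drawn is `Br[C:8](=[CH2:9])[CH:2]=[O:5].C1[CH:6]=[CH:3]1>>Br[C:8]1=[CH:2][O:5][C@H:3]2C[C@H:6]2[CH2:9]1`. As drawn, from left to right, this step is a hetero-Diels-Alder reaction of a heterodiene with an alkene.

Bromine sits on C8, the inner carbon of the heterodiene, which is bonded to the terminal methylene carbon C9 and to the aldehyde carbon C2. C2 bears one hydrogen and the oxygen O5. The partner is cyclopropene: C6 and C3 are its two alkene carbons, each with one hydrogen, and a methylene group bridges them in a three-membered ring. The ends of the heterodiene are C9 and O5, and each bonds to one alkene carbon: C9-C6 forms and O5-C3 forms. C9-C8 drops to a single bond, C2-O5 drops to a single bond, and C8-C2 rises to a double bond. C6-C3 drops to a single bond. New in the product is a six-membered ring containing oxygen, fused to the three-membered ring at C6-C3, with bromine on C8 of the new double bond.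

In this class two molecules meet at the saddle point; level, geometries and harmonic frequencies: B3LYP-D3(BJ)/def2-SVP; ideal gases, 298.15 K, 1 atm each; barriers count from the separated molecules. Zero-point energy, thermal enthalpy and entropy all change on the way up; the first two changes, and minus the temperature times the third, make the electronic barrier a free energy of activation. The electronic barrier of this step, 4.4 kcal/mol, becomes 18.5 kcal/mol in free energy: the correction amounts to +14.1 kcal/mol. +13.4 kcal/mol is the entropy term by itself: where two molecules moved and turned freely, one unit does so at the saddle point, and the rest has become vibration. The class is counted over 153 steps: their median correction is +14.6 kcal/mol, and four in five of them fall between +13.8 kcal/mol and +15.5 kcal/mol; the step told here lies inside that range. On a further step of the class add 14.6 kcal/mol to the electronic barrier and keep a margin of 0.9 kcal/mol: that held in at least four of five counted steps. Applied here the rule yields 19.0 kcal/mol, the calculation 18.5 kcal/mol; that leaves 0.5 kcal/mol, which is inside the margin.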